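Start with what sits on the reacting carbons. The diene `Br/[CH:6]=[CH:5]/[CH:4]=[CH2:1]` carries a bromine on C6, at one end of the four-carbon chain, while the other end, C1, is a plain methylene. The alkene `COC(=O)[C:7](Br)=[CH2:9]` has both a bromine and a methyl ester group on C7, and its partner C9 is again a bare methylene. The product `COC(=O)[C@:7]1(Br)[CH2:1][CH:4]=[CH:5][C@@H:6](Br)[CH2:9]1` is a cyclohexene.

Two new bonds are needed to get there. C1-C7 forms, joining the free end of the diene to the carbon that holds bromine and ester. C6-C9 forms, joining the brominated end of the diene to the methylene of the alkene. Within the diene, C1-C4 drops to a single bond, C5-C6 drops to a single bond, and C4-C5 rises to a double bond. In the alkene, C7-C9 drops to a single bond. At the saddle point the reacting atoms form a ring of six atoms, with the diene s-cis and the approach exo.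

How high is the climb to that saddle point, and how does the answer depend on the level that is asked? A word on conventions comes before any energy: what follows is electronic energy at B3LYP-D3(BJ)/def2-SVP in the gas phase wherever nothing else is named, with each barrier counted from the separated molecules. The saddle point and the minima on both sides were optimised at that level, and every other level is a single point on those structures.

For the climb itself the calculation finds an 11.5 kcal/mol barrier in electronic energy above the separated molecules at B3LYP-D3(BJ)/def2-SVP in the gas phase. With the dispersion term left off, the same step shows a 23.1 kcal/mol barrier in electronic energy above the separated molecules at B3LYP/def2-SVP//B3LYP-D3(BJ)/def2-SVP in the gas phase. The other basis set paired with that method yields a 22.7 kcal/mol barrier in electronic energy above the separated molecules at B3LYP/6-31G(d)//B3LYP-D3(BJ)/def2-SVP in the gas phase. Next in line is a 16.4 kcal/mol barrier in electronic energy above the separated molecules at ωB97X-D/def2-SVP//B3LYP-D3(BJ)/def2-SVP in the gas phase. The last level in the set returns a 19.8 kcal/mol barrier in electronic energy above the separated molecules at ωB97X-D/def2-TZVP//B3LYP-D3(BJ)/def2-SVP in the gas phase.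

What does the ring closure give back? The computed answer is a reaction energy of -50.7 kcal/mol in electronic energy between the separate, relaxed molecules of the two sides at B3LYP-D3(BJ)/def2-SVP in the gas phase.

Now the differences against the level of the geometry. As for dispersion, at B3LYP-D3(BJ)/def2-SVP, in electronic energy, the D3(BJ) dispersion term lowers the barrier, counted from the separated molecules, by 11.6 kcal/mol. Going from B3LYP-D3(BJ)/def2-SVP to B3LYP/6-31G(d)//B3LYP-D3(BJ)/def2-SVP, in electronic energy in the gas phase, raises the barrier, counted from the separated molecules, by 11.2 kcal/mol. Going from B3LYP-D3(BJ)/def2-SVP to ωB97X-D/def2-SVP//B3LYP-D3(BJ)/def2-SVP, in electronic energy in the gas phase, raises the barrier, counted from the separated molecules, by 4.9 kcal/mol. Going from B3LYP-D3(BJ)/def2-SVP to ωB97X-D/def2-TZVP//B3LYP-D3(BJ)/def2-SVP, in electronic energy in the gas phase, raises the barrier, counted from the separated molecules, by 8.3 kcal/mol.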